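`C/[N:9]=[C:6](\C)[O:7][c:3]1ccc(OC(F)(F)F)cc1`

The bonds to be made and broken are named by two labels, C3-N9 and C3-O7, in this step: `C/[N:9]=[C:6](\C)[O:7][c:3]1ccc(OC(F)(F)F)cc1>>C[N:9]([C:6](C)=[O:7])[c:3]1ccc(OC(F)(F)F)cc1`.

As drawn, from left to right, this step is a Chapman rearrangement.

What stands on the left? An aryl imidate: a benzene ring with a trifluoromethoxy group on one carbon and, on the carbon across the ring from it, C3, an oxygen, O7. O7 leads on to C6, which bears a methyl group and a double bond to N9, and N9 bears a methyl group of its own. The ring carbons beside C3 carry hydrogen alone.

What stands on the right? An amide, an isomer of the molecule on the left. C6 bears its methyl group and a double bond to O7, and O7 has C6 as its sole partner. N9 is bonded to three carbons: C6, C3 and its methyl carbon. Neither molecule carries a formal charge.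

Which bonds are new on the product side, and which are gone? C3-N9 is the new bond, and C3-O7 is lost. C3 passes from O7 to N9, from one end of the chain O7, C6, N9 to the other.

What becomes of that chain? O7-C6 rises to a double bond, and C6-N9 drops to a single bond.

By reaction energy is meant the difference between the reactant and the product, each at its lowest located minimum; the comparison is of electronic energies in the gas phase; both levels are run on one set of geometries, from B3LYP-D3(BJ)/def2-SVP.

From B3LYP/def2-SVP to B3LYP-D3(BJ)/def2-SVP this step's reaction energy goes from -18.2 kcal/mol to -20.4 kcal/mol; that is a shift of -2.2 kcal/mol.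

Among the 151 steps counted for this class, the shift has its median at -2.4 kcal/mol; -3.4 kcal/mol to -1.7 kcal/mol holds eight of ten; among those counted, this step lies inside that span.

For a further step in this class, the class's rule gives that step's reaction energy at B3LYP-D3(BJ)/def2-SVP as the one at B3LYP/def2-SVP less 2.4 kcal/mol; 1.0 kcal/mol is the margin, as far as that span reaches from the median; what the margin covers is the shift's spread among the counted steps, not the error of either level.

Worked on this step, -18.2 kcal/mol less 2.4 kcal/mol makes -20.6 kcal/mol; at B3LYP-D3(BJ)/def2-SVP the calculation gives -20.4 kcal/mol; the difference, 0.2 kcal/mol, is inside the margin.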